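`C[CH:8]=[N+:3]=[N-:4].C[C:2]([N+](=O)[O-])=[CH2:6]`

I start with the ring in which the bonds change. At the saddle point the reacting atoms form a ring of five: C8, N3, N4, C6, C2. I trace it on the labelled reaction, `C[CH:8]=[N+:3]=[N-:4].C[C:2]([N+](=O)[O-])=[CH2:6]>>C[C@H:8]1[N:3]=[N:4][CH2:6][C@@:2]1(C)[N+](=O)[O-]`.

One molecule is `C[CH:8]=[N+:3]=[N-:4]`. It carries the chain C8, N3, N4, with a methyl group on C8. The drawing puts a formal positive charge on N3 and a formal negative charge on N4. The other molecule is `C[C:2]([N+](=O)[O-])=[CH2:6]`. C2 bears a methyl group and the nitro group. C6 is the methylene end.

Now the bonds. C8-C2 forms. N4-C6 forms. That makes two new bonds, and they join the ends of the three-atom chain to the two alkene carbons. C8-N3 drops to a single bond. C2-C6 drops to a single bond. The product is `C[C@H:8]1[N:3]=[N:4][CH2:6][C@@:2]1(C)[N+](=O)[O-]`, a five-membered ring as drawn, with N3 and N4 still doubly bonded to each other. Good. The step is clear to me.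

The saddle point and the minima on both sides were optimised at B3LYP-D3(BJ)/def2-SVP. Every other level is a single point on those geometries. I fix the convention now: energies are given in electronic energy at B3LYP-D3(BJ)/def2-SVP in the gas phase, unless something else is named, and a barrier is counted from the separated molecules.

What is open? How high is the barrier at the geometry's own level? What does each of the other levels do to that number, and by how much? I leave both questions standing and take the shifts before the barriers.

I order the levels by name. The plain functional with the Pople basis comes at the start of my list. Here going from B3LYP-D3(BJ)/def2-SVP to B3LYP/6-31G(d)//B3LYP-D3(BJ)/def2-SVP, in electronic energy in the gas phase, raises the barrier, counted from the separated molecules, by 7.3 kcal/mol.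

Next I keep that basis and take the level with the dispersion term in its name. For this one, going from B3LYP-D3(BJ)/def2-SVP to B3LYP-D3(BJ)/6-31G(d)//B3LYP-D3(BJ)/def2-SVP, in electronic energy in the gas phase, lowers the barrier, counted from the separated molecules, by 1.1 kcal/mol.

Then the triple-zeta basis with the geometry's own functional. The computed result: going from B3LYP-D3(BJ)/def2-SVP to B3LYP-D3(BJ)/def2-TZVP//B3LYP-D3(BJ)/def2-SVP, in electronic energy in the gas phase, raises the barrier, counted from the separated molecules, by 3.4 kcal/mol.

One level is left, with another functional on the triple-zeta basis. In this case going from B3LYP-D3(BJ)/def2-SVP to ωB97M-V/def2-TZVP//B3LYP-D3(BJ)/def2-SVP, in electronic energy in the gas phase, raises the barrier, counted from the separated molecules, by 4.1 kcal/mol.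

Those are the four shifts. Now I want the barriers themselves, and I commit to one statement that covers the levels side by side. According to the calculation, the barrier in electronic energy above the separated molecules in the gas phase, always with the saddle point and the minima on both sides as optimised at B3LYP-D3(BJ)/def2-SVP, comes to 4.7 kcal/mol at B3LYP-D3(BJ)/def2-SVP, 12.0 kcal/mol at B3LYP/6-31G(d), 3.6 kcal/mol at B3LYP-D3(BJ)/6-31G(d), 8.1 kcal/mol at B3LYP-D3(BJ)/def2-TZVP and 8.8 kcal/mol at ωB97M-V/def2-TZVP.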